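The bonds to be made in `c1coc([C:4](CCC/[CH:2]=[CH:8]/[CH:6]=[CH2:7])=[CH2:5])n1>>c1coc([C@:4]23CCC[C@@H:2]2[CH:8]=[CH:6][CH2:7][CH2:5]3)n1` are C7-C5 and C2-C4, and the double bonds to be given up are C7-C6, C8-C2 and C5-C4. The step drawn here, read from left to right, is an intramolecular Diels-Alder reaction. The reactant is one open chain that carries both reacting units. The diene spans C2, C8, C6 and C7, with its double bonds at C8-C2 and C7-C6 joined through the single bond C6-C8. C7 is a methylene end, C6 and C8 each bear one hydrogen, and C2 bears one hydrogen and the tether. The alkene is C5-C4. C5 is a methylene end, and C4 bears no hydrogen. Its two substituents are the tether and an oxazole ring, attached through the ring carbon that lies between the ring oxygen and the ring nitrogen. The tether consists of three methylene groups, runs from C2 to C4, and is the sole link between the two units. In the step, C7-C6, C8-C2 and C5-C4 each drops to a single bond, and C6-C8 rises to a double bond. The product is a fused bicycle. Its new six-membered carbocycle contains C4, C5, C7, C6, C8 and C2, with C6-C8 as its one double bond. Its new five-membered ring consists of C2, C4 and the three tether carbons, and the two rings share C2-C4. C4 is now a quaternary stereocentre that bears the oxazole ring, and C2 is a stereocentre that keeps its hydrogen. Barriers from the reactant at its lowest located minimum, in electronic energy, in the gas phase, on geometries optimised at B3LYP-D3(BJ)/def2-SVP. The barrier of this step: 21.1 kcal/mol at B3LYP-D3(BJ)/def2-SVP; 26.3 kcal/mol at ωB97M-V/def2-TZVP; the move, +5.2 kcal/mol. The class's own record, 329 steps computed alike: a median move of +5.0 kcal/mol, eight of ten from +4.1 kcal/mol to +6.1 kcal/mol: this step lies inside that span. What to allow for on a next step of this class computed alike: 1.1 kcal/mol around the barrier at B3LYP-D3(BJ)/def2-SVP with the class's median added, as in eight of ten or more of these steps. Held against this step: the sum, 26.1 kcal/mol, lies 0.2 kcal/mol from the barrier at ωB97M-V/def2-TZVP, 26.3 kcal/mol: inside the allowance.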